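`C[C@:6]12C[C@H](C3CC3)[C@H:3]([CH:5]=[N:1]1)[N:2]=[N:7]2`

Two bonds have to break, C6-N7 and N2-C3, and no new link between atoms is made. The rest of the work is a reshuffling of bond order. C6-N1 rises to a double bond and C3-C5 rises to a double bond, while C5-N1 drops to a single bond. N7-N2, a double bond in the starting material, rises to the triple bond of dinitrogen.

On the drawing, the starting material `C[C@:6]12C[C@H](C3CC3)[C@H:3]([CH:5]=[N:1]1)[N:2]=[N:7]2` carries N2 and N7 as a bridge between C3 and C6. C6 bears the methyl group, and a cyclopropyl group sits on the ring carbon next to C3. Take the bridge out and `CC1=NC=C[C@@H](C2CC2)C1` remains, a six-membered ring holding one nitrogen, with `N#N` as the second product.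

A synthetic chemist usually meets a barrier like this as one number from one level of theory. Here the saddle point and the minima on both sides were optimised at B3LYP-D3(BJ)/def2-SVP, and every other level is a single point on those geometries. How high is the barrier to losing dinitrogen? How far does that number differ from one level to the next? The level is B3LYP-D3(BJ)/def2-SVP in the gas phase and the energies are given in electronic energy, unless something else is named; a barrier is counted from the reactant at its lowest located minimum.

Two of the single points use one functional with two basis sets. With the first of these, set against B3LYP-D3(BJ)/def2-SVP, M06-2X/6-31G(d)//B3LYP-D3(BJ)/def2-SVP raises the barrier, counted from the reactant at its lowest located minimum, by 3.0 kcal/mol, both in electronic energy in the gas phase. With the second, set against B3LYP-D3(BJ)/def2-SVP, M06-2X/def2-TZVP//B3LYP-D3(BJ)/def2-SVP raises the barrier, counted from the reactant at its lowest located minimum, by 2.2 kcal/mol, both in electronic energy in the gas phase. The third single point brings in another functional, and set against B3LYP-D3(BJ)/def2-SVP, PBE0-D3(BJ)/def2-TZVP//B3LYP-D3(BJ)/def2-SVP raises the barrier, counted from the reactant at its lowest located minimum, by 2.7 kcal/mol, both in electronic energy in the gas phase. The fourth brings in one more, and set against B3LYP-D3(BJ)/def2-SVP, ωB97X-D/def2-TZVP//B3LYP-D3(BJ)/def2-SVP raises the barrier, counted from the reactant at its lowest located minimum, by 3.8 kcal/mol, both in electronic energy in the gas phase.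

What, then, are the barriers themselves? In the calculation, with the saddle point and the minima on both sides kept as optimised at B3LYP-D3(BJ)/def2-SVP, the barrier in electronic energy above the reactant at its lowest located minimum in the gas phase comes to 7.3 kcal/mol at B3LYP-D3(BJ)/def2-SVP, 10.3 kcal/mol at M06-2X/6-31G(d), 9.4 kcal/mol at M06-2X/def2-TZVP, 9.9 kcal/mol at PBE0-D3(BJ)/def2-TZVP and 11.0 kcal/mol at ωB97X-D/def2-TZVP.

Now the whole reaction, from the bridged starting material to the ring product and dinitrogen. The calculation starts from a reaction energy in electronic energy between the separate, relaxed molecules of the two sides at B3LYP-D3(BJ)/def2-SVP in the gas phase that comes to -31.5 kcal/mol. Next comes a reaction energy in electronic energy between the separate, relaxed molecules of the two sides at M06-2X/6-31G(d)//B3LYP-D3(BJ)/def2-SVP in the gas phase that comes to -30.3 kcal/mol. The third entry is a reaction energy in electronic energy between the separate, relaxed molecules of the two sides at M06-2X/def2-TZVP//B3LYP-D3(BJ)/def2-SVP in the gas phase that comes to -36.4 kcal/mol. After that stands a reaction energy in electronic energy between the separate, relaxed molecules of the two sides at PBE0-D3(BJ)/def2-TZVP//B3LYP-D3(BJ)/def2-SVP in the gas phase that comes to -27.1 kcal/mol. The series closes with a reaction energy in electronic energy between the separate, relaxed molecules of the two sides at ωB97X-D/def2-TZVP//B3LYP-D3(BJ)/def2-SVP in the gas phase that comes to -34.7 kcal/mol.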